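`Fc1ccc([C:9]#[N+:8][O-:5])cc1.CS[C:3]#[CH:4]>>CS[c:3]1[c:9](-c2ccc(F)cc2)[n:8][o:5][cH:4]1`

`Fc1ccc([C:9]#[N+:8][O-:5])cc1.FC(F)(F)[C:3]#[CH:4]>>Fc1ccc(-[c:9]2[n:8][o:5][cH:4][c:3]2C(F)(F)F)cc1`

The pair shown is made of two reactions of a single class: each time, from left to right as drawn, a 1,3-dipolar cycloaddition of a nitrile oxide to an alkyne.

Same in both: the nitrile oxide `Fc1ccc([C:9]#[N+:8][O-:5])cc1` on the left-hand side. C9 carries the fluorophenyl ring and is triple-bonded to N8, N8 bears a formal plus charge, and O5, bonded to N8, bears a formal minus charge. Its partner on the left is a terminal alkyne, C3 triple-bonded to C4, with a hydrogen on C4. In the methylthio member that alkyne is `CS[C:3]#[CH:4]`, in the trifluoromethyl member `FC(F)(F)[C:3]#[CH:4]`. Each right-hand side is one molecule with a five-membered ring, running O5, N8, C9, C3, C4 and back to O5. Two bonds are new there, in both members: C9-C3 and O5-C4. No bond is lost outright and no atom is lost. C9-N8 and C3-C4 are triple on the left-hand side and double in the ring, and the two formal charges are gone. The one group changed is the substituent on C3: in the methylthio member a sulfur bearing a methyl group, attached through the sulfur; in the trifluoromethyl member a carbon bearing three fluorines, attached through that carbon. Either way it stands on an atom whose bonds change: on the left-hand side on alkyne carbon C3, on the right-hand side on ring carbon C3, between C9 and C4.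

Which member has the lower, that is the more negative, reaction energy is said only for differences above 1.0 kcal/mol; one definition serves both members: right-hand side less left-hand side, taken between the separate, relaxed molecules of the two sides; the four reaction energies are electronic energies, computed at B3LYP-D3(BJ)/def2-SVP; the structures of reactants and products were optimised once, in the gas phase, and both media use them.

The methylthio member has a reaction energy of -80.4 kcal/mol in the gas phase, the trifluoromethyl member one of -86.0 kcal/mol, so that the trifluoromethyl member lies 5.6 kcal/mol lower.

The reaction energies in a conductor-like polarizable continuum model of toluene are -78.9 kcal/mol (the methylthio member) and -84.8 kcal/mol (the trifluoromethyl member): the trifluoromethyl member is lower in reaction energy by 5.9 kcal/mol.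

The difference, the trifluoromethyl member's reaction energy less the methylthio member's, is what a formal exchange would cost or give: the trifluoromethyl member's reaction forwards together with the methylthio member's backwards.

Putting the conductor-like model of toluene in place of the gas phase shifts the methylthio member's reaction energy by +1.5 kcal/mol and the trifluoromethyl member's by +1.2 kcal/mol; with its sign, the difference is -5.6 kcal/mol before and -5.9 kcal/mol after the change, 0.3 kcal/mol apart.

For 245 counted pairs from 172 reactions of the class, 0.2 kcal/mol is the median size of a difference's change, 1.2 kcal/mol that of a reaction energy's shift; in eight pairs out of ten the change is 0.4 kcal/mol or less; of 156 pairs with a lower member in the gas phase, that member is still the lower in the conductor-like model of toluene in 147, the other one in none, and the call is too close in 9; this pair was itself counted for the class.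

For a pair of the class that was not counted, take the difference in the conductor-like model of toluene to be its value in the gas phase: within 0.4 kcal/mol of that value eight times out of ten; the ranking is kept in 147 of 156 ranked pairs; a difference changes by 0.2 kcal/mol in the median, a reaction energy on its own shifts by 1.2 kcal/mol: at least twice as much; what is measured is the change of medium, not the error of the continuum model.

Carried over unchanged, this pair's difference would be off by 0.3 kcal/mol, within the 0.4 kcal/mol allowed; in the gas phase as in the conductor-like model of toluene, the lower reaction energy belongs to the trifluoromethyl member.

How often such an estimate holds was counted on some computed cases of the class; for further cases it may hold less often.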